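`[NH:1]=[CH2:6].N#C[CH:5]=O`

Note to self on the ring where the bonds change: at the saddle point the reacting atoms N1, C5, H5 and C6 form a ring of four atoms. The two molecules going in are `[NH:1]=[CH2:6]` and `N#C[CH:5]=O`, and what comes out is `N#C[C:5](=O)[NH:1][CH3:6]`.

Reading the drawn structures forward. H5 starts on C5, the carbon that also carries the oxygen and the cyano group. N1 and C6 are joined by a double bond in the other molecule. In the product N1 sits on C5 and the former H5 sits on C6. So N1-C5 forms, C6-H5 forms, and C5-H5 breaks. C6-N1 drops to a single bond. The end result is an amide nitrogen bearing a methyl group.

The saddle point and the minima on both sides were optimised at B3LYP-D3(BJ)/def2-SVP; every other level here is a single point on those geometries. How high is the barrier at the geometry's own level? What do the other two levels give, and how big is each shift?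

Convention before any energy: barriers are counted from the separated molecules; unless something else is named they are given in electronic energy, in the gas phase, at B3LYP-D3(BJ)/def2-SVP. For the geometry's own level the calculation finds a 49.1 kcal/mol barrier in electronic energy above the separated molecules at B3LYP-D3(BJ)/def2-SVP in the gas phase.

Next level by name. The single points yield a 53.2 kcal/mol barrier in electronic energy above the separated molecules at M06-2X/def2-TZVP//B3LYP-D3(BJ)/def2-SVP in the gas phase. As a shift, going from B3LYP-D3(BJ)/def2-SVP to M06-2X/def2-TZVP//B3LYP-D3(BJ)/def2-SVP, in electronic energy in the gas phase, raises the barrier, counted from the separated molecules, by 4.1 kcal/mol.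

Then the remaining level, where the same step has a 53.6 kcal/mol barrier in electronic energy above the separated molecules at ωB97M-V/def2-TZVP//B3LYP-D3(BJ)/def2-SVP in the gas phase. Written against the geometry's own level, going from B3LYP-D3(BJ)/def2-SVP to ωB97M-V/def2-TZVP//B3LYP-D3(BJ)/def2-SVP, in electronic energy in the gas phase, raises the barrier, counted from the separated molecules, by 4.5 kcal/mol.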